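Notes to self, reading the drawing before anything else: `C[CH:8]=[N+:6]=[N-:1].CC/[CH:3]=[CH:7]/C>>CC[C@H:3]1[N:1]=[N:6][C@@H:8](C)[C@@H:7]1C`. C8, the diazo carbon, carries a methyl group and one hydrogen, and N6 and then N1 complete the diazo unit. On the alkene, C3 carries an ethyl group and C7 carries a methyl group, and these two groups stand trans across the drawn double bond. As drawn, from left to right, this step is a 1,3-dipolar cycloaddition of a diazo compound to an alkene. Two bonds form, C8-C7 and N1-C3. C8-N6 drops to a single bond, and C7-C3 drops to a single bond as well. Five atoms make up the ring of the drawn product: C3, N1, N6, C8 and C7.

How high is the climb to the saddle point that joins these two molecules? And what becomes of that one number as the kind of energy changes, term by term? The level is ωB97M-V/def2-TZVP//B3LYP-D3(BJ)/def2-SVP in the gas phase, the energies are given in electronic energy and a barrier is counted from the separated molecules, unless something else is named. The starting figure for this step is a 16.1 kcal/mol barrier in electronic energy above the separated molecules at ωB97M-V/def2-TZVP//B3LYP-D3(BJ)/def2-SVP in the gas phase.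

What happens once zero-point energy enters? The same saddle point then carries a 17.7 kcal/mol barrier in electronic energy with zero-point energy above the separated molecules at ωB97M-V/def2-TZVP//B3LYP-D3(BJ)/def2-SVP in the gas phase. At B3LYP-D3(BJ)/def2-SVP in the gas phase, electronic energy with zero-point energy in place of electronic energy raises the barrier, counted from the separated molecules, by 1.6 kcal/mol.

Next question: where does the enthalpy put it? The calculation places the step at a 16.9 kcal/mol barrier in enthalpy above the separated molecules at ωB97M-V/def2-TZVP//B3LYP-D3(BJ)/def2-SVP in the gas phase. At B3LYP-D3(BJ)/def2-SVP in the gas phase, enthalpy in place of electronic energy moves the barrier, counted from the separated molecules, by 0.8 kcal/mol: the two values count as about the same.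

Now the free energy, with the plain treatment of vibrations and a reference pressure. This step comes out with a 30.4 kcal/mol barrier in free energy (harmonic, 1 atm) above the separated molecules at ωB97M-V/def2-TZVP//B3LYP-D3(BJ)/def2-SVP in the gas phase. At B3LYP-D3(BJ)/def2-SVP in the gas phase, free energy (harmonic, 1 atm) in place of electronic energy raises the barrier, counted from the separated molecules, by 14.3 kcal/mol.

What does a different handling of the low modes do, with the reference pressure kept? The saddle point now stands at a 30.7 kcal/mol barrier in free energy (low modes after Grimme, 1 atm) above the separated molecules at ωB97M-V/def2-TZVP//B3LYP-D3(BJ)/def2-SVP in the gas phase. At B3LYP-D3(BJ)/def2-SVP in the gas phase, free energy (low modes after Grimme, 1 atm) in place of electronic energy raises the barrier, counted from the separated molecules, by 14.6 kcal/mol.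

One choice remains to note. The standard state of a free energy for dissolved species is the fixed reference concentration, unit molarity, at which each species is counted. With that reference, the plain vibrational treatment yields a 28.5 kcal/mol barrier in free energy (harmonic, 1 M) above the separated molecules at ωB97M-V/def2-TZVP//B3LYP-D3(BJ)/def2-SVP in the gas phase. At B3LYP-D3(BJ)/def2-SVP in the gas phase, free energy (harmonic, 1 M) in place of electronic energy raises the barrier, counted from the separated molecules, by 12.4 kcal/mol. Combining that reference with the low-mode handling, the step has a 28.8 kcal/mol barrier in free energy (low modes after Grimme, 1 M) above the separated molecules at ωB97M-V/def2-TZVP//B3LYP-D3(BJ)/def2-SVP in the gas phase. At B3LYP-D3(BJ)/def2-SVP in the gas phase, free energy (low modes after Grimme, 1 M) in place of electronic energy raises the barrier, counted from the separated molecules, by 12.7 kcal/mol.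

And where does the step lead? The ring closure has a reaction energy that comes to -38.6 kcal/mol in electronic energy between the minima at the two ends of the path at ωB97M-V/def2-TZVP//B3LYP-D3(BJ)/def2-SVP in the gas phase. The same step shows a reaction energy that comes to -31.2 kcal/mol in electronic energy between the minima at the two ends of the path at B3LYP-D3(BJ)/def2-SVP in the gas phase.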